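`CC[N:7]=[N+:2]=[N-:4].CC/[CH:8]=[CH:1]/C`

Five atoms, N7, N2, N4, C1 and C8, make up the ring in which the bonds change in `CC[N:7]=[N+:2]=[N-:4].CC/[CH:8]=[CH:1]/C>>CC[N:7]1[N:2]=[N:4][C@@H:1](C)[C@@H:8]1CC`. Three of them are the nitrogen chain of ethyl azide, and the other two are the carbons of the double bond of a pentene. In ethyl azide, N7 carries the ethyl group and is doubly bonded to the middle atom N2, which has a formal positive charge; N2 is doubly bonded in turn to the outer atom N4, which has a formal negative charge and carries no substituent. Across the C8-C1 double bond of the pentene, C8 bears an ethyl group and a hydrogen, C1 bears a methyl group and a hydrogen, and the ethyl and methyl groups stand trans as drawn. The new bond N7-C8 joins the nitrogen that carries the ethyl group to the carbon that carries the ethyl group, and the new bond N4-C1 joins the outer nitrogen to the carbon that carries the methyl group. In the same step, N7-N2 drops to a single bond and C8-C1 drops to a single bond. What is new in the product is a five-membered ring of three nitrogen atoms and two carbon atoms with no formal charges; N7 now bears three single bonds, and C8 and C1 each bear a nitrogen. For this reaction's class there is a card (a summary in numbers, counted over reactions of one class), made from 48 reactions that we computed ourselves; as drawn, each is a 1,3-dipolar cycloaddition of an azide to an alkene; without exception they pair an azide with an (E)-1,2-disubstituted alkene. Measured from the separated molecules, every barrier here is an electronic energy at ωB97M-V/def2-TZVP//B3LYP-D3(BJ)/def2-SVP in the gas phase. Eight of ten barriers of the card lie between 12.6 kcal/mol and 20.8 kcal/mol; the median is 16.8 kcal/mol. For a member left out, the estimate by the others' median lies 2.6 kcal/mol from its calculated barrier on the mean; it comes within two kcal/mol for 46% of the members. The estimate for this reaction is 16.8 kcal/mol: the median of the members beside it. This reaction's calculated barrier is 20.8 kcal/mol. This barrier lies at the upper edge of the span in which eight of ten of the card's barriers lie, within 0.1 kcal/mol of that end. The estimate is 4.0 kcal/mol too low; this miss is larger than the card's mean error, 2.6 kcal/mol. At the saddle point, eight of ten of the card's reactions show N7-C8 at 2.03 Å to 2.16 Å; estimate 2.08 Å, calculation 2.17 Å; eight of ten of the card's reactions show N4-C1 at 2.05 Å to 2.26 Å; estimate 2.15 Å, calculation 2.14 Å. The estimate makes N4-C1 the longer of the two forming bonds; in the calculation they are equally long to within 0.03 Å.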